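What happens in this reaction, and how high is its barrier: `C[C:4](=O)[C@@:3]1(C)[CH:8]=[CH:2][C:7](c2ccc(Cl)cc2)=[CH:6]1>>C[C:4](=O)[C@H:6]1[C:3](C)=[CH:8][CH:2]=[C:7]1c1ccc(Cl)cc1`?

One bond has to be made and one has to be broken: C4-C6 forms, and C4-C3 breaks. The step drawn here, read from left to right, is a [1,5]-sigmatropic shift of an acyl group around a cyclopentadiene ring.

Let us read the reactant slowly. It holds a ring of five carbons, running C3, C8, C2, C7, C6 and back to C3. C3 is the one saturated ring atom. It bears a methyl group and the acetyl group, whose carbonyl carbon is C4, and it is a stereocentre as drawn. The ring has two double bonds, one between C2 and C8 and one between C6 and C7. C2, C8 and C6 each bear one hydrogen, and C7 bears the para-chlorophenyl group.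

Now look at where the acetyl group has to go. C6 is a direct ring neighbour of C3, so the bond to C4 changes partner across a single ring bond. C4 keeps its oxygen and its methyl group throughout. The ring bonds have to change as well. C3-C8 rises to a double bond. C7-C2 rises to a double bond too. C6-C7 drops to a single bond, and C2-C8 drops to a single bond.

In the product, C6 is the saturated ring atom and the new stereocentre, bearing the acetyl group and its hydrogen. C3 now bears the methyl group alone, and C7 still bears the para-chlorophenyl group.

Geometries from B3LYP-D3(BJ)/def2-SVP; on them electronic energies in the gas phase, barriers from the reactant at its lowest located minimum. At B3LYP-D3(BJ)/def2-SVP this step's barrier is 17.6 kcal/mol, at B3LYP-D3(BJ)/def2-TZVP 18.0 kcal/mol: a move by +0.4 kcal/mol. Of its class 136 steps are computed alike: for them that move has a median of +0.3 kcal/mol, and eight of ten lie between -0.4 kcal/mol and +0.8 kcal/mol: this step lies inside that span. A small median move, +0.3 kcal/mol: what counts on a next step of this class computed alike is the allowance, 0.7 kcal/mol around the barrier at B3LYP-D3(BJ)/def2-SVP with the median added: it held in eight of ten or more of these steps. For this step the sum is 17.9 kcal/mol and the barrier at B3LYP-D3(BJ)/def2-TZVP 18.0 kcal/mol: 0.1 kcal/mol apart, within the allowance; without the median added the miss is 0.4 kcal/mol; this step is one of the 136 steps counted.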